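Which bonds have to be made and broken in `N#CC[C:7]1=[C:1](C(F)(F)F)[CH2:6][O:5][C:3](=O)[CH2:9]1>>N#CC[C:7]([C:1](C(F)(F)F)=[CH2:6])=[CH2:9].O=[C:3]=[O:5]`?

The step drawn here, read from left to right, is a retro-hetero-Diels-Alder loss of carbon dioxide from a 3,6-dihydro-2-pyranone to a diene.

Two bonds break, C9-C3 and C6-O5, and no bond joins atoms that stand apart in the reactant.

What does the reactant look like around those bonds? It is a cyclic ester, a six-membered ring that runs through C7, C1, C6, O5, C3 and C9 and closes back on C7. Its carbon-carbon double bond lies between C7 and C1. C3 is the carbonyl carbon, bonded to O5 and C9 and carrying the carbonyl oxygen.

What sits at the reacting atoms? C1 bears the trifluoromethyl group, and C7 bears a methylene group that carries the cyano group. C6 and C9 are methylene carbons.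

What do the remaining bonds become? C3 leaves with O5 and the carbonyl oxygen as carbon dioxide, and O5-C3 rises to a double bond. In the diene `[CH2:9]=[C:7](CC#N)[C:1](=[CH2:6])C(F)(F)F`, C9-C7 rises to a double bond, C1-C6 rises to a double bond, and C7-C1 drops to a single bond.

All barriers rest on electronic energies from B3LYP-D3(BJ)/def2-SVP; a solvent model enters by single points alone, on the geometries optimised in the gas phase; every barrier is taken from the reactant at its lowest located minimum. For this step the calculation gives a barrier of 40.3 kcal/mol in the gas phase and of 39.6 kcal/mol in a conductor-like polarizable continuum model of acetonitrile, a shift of -0.7 kcal/mol with the change of medium. Taking the 493 counted steps of the class together, eight of ten shifts lie from -4.2 kcal/mol to -0.8 kcal/mol, around a median of -2.4 kcal/mol; this step, itself counted, lies above that span. Turning to a further step of this class, take 2.4 kcal/mol off its barrier in the gas phase to estimate the one in the conductor-like model of acetonitrile; that estimate has a margin of 1.8 kcal/mol, the farthest that the span runs from its median; the margin is as wide as the shift scatters in the class and says nothing of a model's accuracy; the margin of this class is larger than half of its median shift (1.8 kcal/mol against 2.4 kcal/mol): in eight of ten counted steps the barrier shifts the same way, by -4.2 kcal/mol at one end and -0.8 kcal/mol at the other. Worked through for this step, 40.3 kcal/mol less 2.4 kcal/mol equals 37.9 kcal/mol; the calculation in the conductor-like model of acetonitrile gives 39.6 kcal/mol; the gap, 1.7 kcal/mol, lies inside the margin; had nothing been taken off, only 0.7 kcal/mol would lie between the two: this step is served better without the rule; the margin goes by the span's longer side, so a step past the end that lies nearer the median may still be inside it.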